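A: The forecaster could see the structures, the bonds that change, the level and the medium. It could see no number of the calculation.

B: Then start from the structures.

A: The reaction as drawn is `C[C:3](=O)[C@@H:2](O)N/[N:4]=[CH:7]\C>>C[C:3](=O)[C@@H:7](C)[N:4]1N[C@@H:2]1O`. On the left, C2 carries a hydroxyl group, the acetyl group through C3, and a nitrogen that is joined to N4. N4 is doubly bonded to C7, which bears a methyl group.

B: And on the right?

A: The acetyl group stands on C7, and C2, N4 and the nitrogen joining them make a three-membered ring. C3-C7 forms, C2-N4 forms, C2-C3 breaks, and C7-N4 drops to a single bond.

B: How high a climb did the forecaster picture from that?

A: The forecaster reasoned that the bond to be broken would be an ordinary carbon-carbon single bond to a carbonyl carbon. It expected nothing in the reactant to stabilise the departing acetyl group or the cationic character at C2, but it was mistaken about C2, where lone pairs on both the attached oxygen and the attached nitrogen stabilise a positive charge. On that mistaken premise, it expected the hydroxyl group on C2 to offer some lone-pair donation and no great help. The forecaster argued that the acetyl group would have to bridge C2 and C7 in a poorly bonded arrangement. It concluded that the barrier would be that of an unassisted carbon-carbon cleavage coupled to ring closure.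

B: And the lengths at the transition state?

A: It expected C2-C3 to be stretched but not severed. The forecaster judged that ring closure would have to compensate for the loss of the acetyl group. It expected C2-N4 to have come a long way for that reason.

B: And the overall look of the transition state?

A: The forecaster assumed that the step would be endothermic. It concluded that the transition state should resemble the product, so it would be late.

B: Now the calculation. How high is the climb?

A: What follows is electronic energy at ωB97M-V/def2-TZVP on geometries from B3LYP-D3(BJ)/def2-SVP in the gas phase wherever nothing else is named, with each barrier counted from the minimum at the reactant end of the path. The climb comes out as a 97.4 kcal/mol barrier in electronic energy above the minimum at the reactant end of the path at ωB97M-V/def2-TZVP//B3LYP-D3(BJ)/def2-SVP in the gas phase. The blind forecast of 55.0 kcal/mol for the barrier in electronic energy above the minimum at the reactant end of the path at ωB97M-V/def2-TZVP//B3LYP-D3(BJ)/def2-SVP in the gas phase was 42.4 kcal/mol too low.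

B: And between the two ends of the path?

A: Next comes a reaction energy of 15.5 kcal/mol in electronic energy between the minima at the two ends of the path at ωB97M-V/def2-TZVP//B3LYP-D3(BJ)/def2-SVP in the gas phase.

B: What does the saddle point look like?

A: The reacting atoms form a ring of four atoms there. The new bond on C7 appears as C3-C7 measuring 1.79 Å at the transition state, with C3-C7 measuring 1.53 Å at the product end of the path.

B: The ring bond?

A: The calculation has C2-N4 measuring 1.43 Å and C2-N4 measuring 1.91 Å at the transition state. The forecast of 1.95 Å for C2-N4 was 0.04 Å too long, which counts as a hit.

B: The breaking bond?

A: That one shows C2-C3 measuring 1.55 Å at the reactant end of the path and C2-C3 measuring 1.99 Å at the transition state. The forecast of 2.15 Å for C2-C3 was 0.16 Å too long.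

B: How far has each bond come by then?

A: Bond orders are Wiberg bond orders in the IAO basis and charges are IAO charges, at B3LYP-D3(BJ)/def2-SVP. The saddle point carries a C2-C3 bond order of 0.46 at the transition state and a C7-N4 bond order of 1.21. C3-C7 stands at 61% of its change in bond order, and C2-N4 stands at 27% of its change in bond order. C2-C3 stands at 50% of its change in bond order. At the transition state, C2-N4 is less advanced than C3-C7, because the bond order of C3-C7 at the transition state, 0.58, is larger than that of C2-N4, 0.27. The three forming and breaking bonds have made 46% of their change in bond order on average at the transition state. On the look of the saddle point, the blind forecast that the transition state would be late does not hold: this is a central transition state.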